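The groups that matter stand directly on the reacting atoms. In `Cl[c:6]1[cH:7][cH:9][cH:4]o1` the chlorine is bound to C6, next to the ring oxygen, and C4, the other ring carbon bound to that oxygen, bears a hydrogen. In `[O:8]=[CH:2]C1CC1` the carbonyl carbon C2 bears the cyclopropyl group and a hydrogen, and O8 is the carbonyl oxygen. One of the paths, with its atoms labelled, runs `Cl[c:6]1o[cH:4][cH:9][cH:7]1.C1CC1[CH:2]=[O:8]>>Cl[C@:6]12O[C@H:4]([CH:9]=[CH:7]1)[O:8][C@H:2]2C1CC1`.

Two bonds form on every path, and the fork lies in which two. On the ortho paths C6-C2 forms and C4-O8 closes, joining the carbon with the cyclopropyl group to the carbon with the chlorine. On the meta paths C4-C2 forms and C6-O8 closes, leaving the chlorine on a carbon bound to both oxygens. In all four, C7-C9 rises to a double bond and C2-O8 drops to a single bond. Each orientation comes in an exo and an endo form, and the reacting atoms form a ring of six atoms at each transition state. The exo ortho path ends at `Cl[C@]12C=C[C@H](O[C@H]1C1CC1)O2`, the endo ortho path at `Cl[C@@]12C=C[C@@H](O[C@H]1C1CC1)O2`, the exo meta path at `Cl[C@@]12C=C[C@@H](O1)[C@@H](C1CC1)O2` and the endo meta path at `Cl[C@]12C=C[C@H](O1)[C@@H](C1CC1)O2`.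

The forecaster reasoned that the chlorine would donate lone-pair density into the ring and make C4 the more nucleophilic end of the diene. The forecaster reasoned that C2, the electrophilic end of the carbonyl group, should pair with C4. The forecaster argued that a carbon bearing chlorine and two oxygens would gain stabilisation from the adjacent lone pairs, and that C6 should therefore take O8. The forecaster thought that the ortho paths would also force the cyclopropyl group against the chlorine. Both ortho paths were therefore expected to lie above both meta paths. The forecaster expected that exo would lie slightly below endo in each orientation, because a carbonyl group should offer little benefit in the endo arrangement. The barriers would thus rise from the exo meta path through the endo meta path and the exo ortho path to the endo ortho path.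

Unless something else is named, an energy here is an electronic energy at ωB97M-V/def2-TZVP on geometries from B3LYP-D3(BJ)/def2-SVP in the gas phase, and a barrier is counted from the separated molecules. On the ranking of the paths: the blind forecast that the barriers would rise in the order the exo meta path, the endo meta path, the exo ortho path and the endo ortho path does not hold: in rising order of the barrier in electronic energy above the separated molecules at ωB97M-V/def2-TZVP//B3LYP-D3(BJ)/def2-SVP in the gas phase: the endo ortho path, 26.8 kcal/mol, and the endo meta path, 26.9 kcal/mol, and the exo meta path, 27.0 kcal/mol, about the same; the exo ortho path, 28.1 kcal/mol.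

How far have the two new bonds come at each saddle point? Bond orders are Wiberg bond orders in the IAO basis, at B3LYP-D3(BJ)/def2-SVP. The exo ortho path has 1.95 Å for C6-C2 and 1.94 Å for C4-O8 at the transition state of the exo ortho path. In bond order, C6-C2 stands at 58% of its change in bond order, and C4-O8 stands at 44% of its change in bond order. The endo ortho path has 1.92 Å for C6-C2 and 1.95 Å for C4-O8 at the transition state of the endo ortho path. Its bond orders give a like account: C6-C2 stands at 58% of its change in bond order, and C4-O8 stands at 43% of its change in bond order.

The meta pair comes next. The exo meta path has 1.86 Å for C4-C2 and 2.01 Å for C6-O8 at the transition state of the exo meta path. There, C4-C2 stands at 63% of its change in bond order, and C6-O8 stands at 38% of its change in bond order. At the transition state of the exo meta path, C4-C2 is further along than C6-O8. The endo meta path has 1.86 Å for C4-C2 and 2.00 Å for C6-O8 at the transition state of the endo meta path. Its two bonds read as follows: C4-C2 stands at 63% of its change in bond order, and C6-O8 stands at 38% of its change in bond order. C4-C2 is further along than C6-O8 at the transition state of the endo meta path. Over the whole series, the transition state is central in all four paths.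

Now the barriers, pair by pair. The four paths span a range of 1.3 kcal/mol between the lowest and the highest value of the barrier in electronic energy above the separated molecules at ωB97M-V/def2-TZVP//B3LYP-D3(BJ)/def2-SVP in the gas phase in the series. Within the ortho pair, the barrier in electronic energy above the separated molecules at ωB97M-V/def2-TZVP//B3LYP-D3(BJ)/def2-SVP in the gas phase of the endo ortho path lies 1.3 kcal/mol below that of the exo ortho path. Across the two endo paths, the barrier in electronic energy above the separated molecules at ωB97M-V/def2-TZVP//B3LYP-D3(BJ)/def2-SVP in the gas phase of the endo meta path and that of the endo ortho path lie 0.1 kcal/mol apart, which counts as about the same. The endo ortho path and the endo meta path lie too close to name a winner. Between the two remaining paths of interest, the barrier in electronic energy above the separated molecules at ωB97M-V/def2-TZVP//B3LYP-D3(BJ)/def2-SVP in the gas phase of the endo ortho path and that of the exo meta path lie 0.2 kcal/mol apart, which counts as about the same.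

Each path also has its product side. Here the calculation lists them, in rising order of the reaction energy in electronic energy between the separate, relaxed molecules of the two sides at ωB97M-V/def2-TZVP//B3LYP-D3(BJ)/def2-SVP in the gas phase: the exo meta path, 1.6 kcal/mol, and the endo ortho path, 1.8 kcal/mol, and the exo ortho path, 1.9 kcal/mol, and the endo meta path, 2.5 kcal/mol, about the same.

The same saddle points carry a second set of barriers. The exo ortho path comes to a barrier on the exo ortho path of 26.7 kcal/mol in electronic energy above the separated molecules at B3LYP-D3(BJ)/def2-SVP in the gas phase. The endo ortho path comes to a barrier on the endo ortho path of 25.5 kcal/mol in electronic energy above the separated molecules at B3LYP-D3(BJ)/def2-SVP in the gas phase. The exo meta path comes to a barrier on the exo meta path of 26.3 kcal/mol in electronic energy above the separated molecules at B3LYP-D3(BJ)/def2-SVP in the gas phase. The endo meta path comes to a barrier on the endo meta path of 26.1 kcal/mol in electronic energy above the separated molecules at B3LYP-D3(BJ)/def2-SVP in the gas phase.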